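In `Clc1ccc([C:4]#[N+:1][S-:8])cc1.CS[C:5]#[CH:3]>>CS[c:5]1[c:4](-c2ccc(Cl)cc2)[n:1][s:8][cH:3]1` two bonds have to be made: C4-C5 and S8-C3. No bond has to break outright. The other two bonds to watch are C4-N1 and C5-C3: each is drawn as a triple bond on the left and as a ring bond on the right. Start with the partner that carries the chlorine. It is a nitrile sulfide: a para-chlorophenyl ring on C4, C4 triply bonded to N1, and N1 joined to S8. As drawn, N1 bears a formal plus charge and S8 a formal minus charge. That gives a three-atom chain, C4, N1, S8, with C4 and S8 as its two ends. The other partner is a terminal alkyne with a methylsulfanyl group on C5 and a hydrogen on C3. It offers a two-carbon unit, with C5 and C3 as its ends. Lay the two units end to end and a ring closes through C4, N1, S8, C3 and C5: five atoms, an isothiazole. Nothing leaves, so every atom of both partners is still there in the product. In the product as drawn, C5 keeps the methylsulfanyl group and stands next to C4, which keeps the chlorophenyl ring. C3 keeps its hydrogen and stands next to S8, and N1 sits between S8 and C4. The opposite pairing of the ends gives a different isomer, and the step here is the one drawn. How high is the barrier to making C4-C5 and S8-C3 in this one step?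

Each number in a solvent rests on single points at the gas-phase geometries, in electronic energy at B3LYP-D3(BJ)/def2-SVP, and is set against the gas phase; the barrier is counted from the complex of the two partners; up to 0.5 kcal/mol counts as about the same. The calculation finds a barrier of 13.4 kcal/mol in the gas phase for this step. The sulfur of the methylsulfanyl group on C5 is a different atom from S8, and it stays outside the ring. Acetonitrile raises the barrier by 1.0 kcal/mol in the conductor-like model and raises it by 0.9 kcal/mol in SMD. Toluene raises the barrier by 0.5 kcal/mol in the conductor-like model and raises it by 0.6 kcal/mol in SMD: the first counts as about the same as in the gas phase. In the conductor-like model the barrier comes out about the same in acetonitrile and in toluene: 0.5 kcal/mol apart. The chlorine on the aryl ring likewise keeps its bond. The charges are IAO charges. The labelled atoms, as drawn, are C4, N1 and S8 of the nitrile sulfide and C5 and C3 of the alkyne; C4-C5 and S8-C3 form, while C4-N1 and C5-C3 go from triple bonds as drawn to ring bonds. Signs aside, the labelled atoms bear about as much charge at the transition state as at the reactant end of the path. Take 100 steps computed alike whose labelled atoms bear about as much charge, signs aside, at the transition state: acetonitrile in the conductor-like model lowers the barrier in 47 of them, leaves it about the same in 35 and raises it in 18; this step is among the 18 with the higher barrier; in SMD acetonitrile raises this step's barrier.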